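`CCc1ccc[n:4][c:7]1[N:9]=[N+:8]=[N-:5]>>CCc1ccc[n:4]2[c:7]1[n:9][n:8][n:5]2`

`c1coc(-c2ccc[n:4][c:7]2[N:9]=[N+:8]=[N-:5])c1>>c1coc(-c2ccc[n:4]3[n:5][n:8][n:9][c:7]23)c1`

The pair shown is made of two reactions of a single class: from left to right as drawn, an azide-tetrazole ring closure each time.

The single change between the two structures is one group: the ethyl member carries an ethyl group where the 2-furyl member carries a 2-furyl group. On the left-hand side of each reaction stands a pyridine ring with an azide chain on C7, the ring carbon bonded to the ring nitrogen N4. The chain runs from N9, which is bonded to C7, through N8 to the terminal N5, with a formal positive charge on N8 and a formal negative charge on N5. On the right-hand side stands a fused bicyclic system: the six-membered ring shares its N4-C7 edge with a five-membered tetrazole ring made up of N4, N5, N8, N9 and C7, and the two formal charges are gone. In both members the right-hand side has one bond that the left-hand side lacks: N4-N5 forms, between the ring nitrogen and the terminal azide nitrogen. As drawn, no bond breaks, and C7-N9 gains double-bond character. The changed group stands on the ring carbon bonded to C7, so it sits next to an atom whose bonds change, on the left-hand side and the right-hand side alike.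

Reaction energies are ranked with their signs, the more negative being the lower, and not ranked at 1.0 kcal/mol or less apart; structures are not part of the comparison: reactants and products are the gas-phase ones in both media; neither the kind of energy nor the level changes: each number is an electronic reaction energy at B3LYP-D3(BJ)/def2-SVP; right-hand side less left-hand side, taken between the reactant and the product, each at its lowest located minimum: that is either member's reaction energy.

The ethyl member has a reaction energy of -0.3 kcal/mol in the gas phase, the 2-furyl member one of -1.7 kcal/mol, so that the 2-furyl member lies 1.4 kcal/mol lower.

Taken in a conductor-like polarizable continuum model of toluene, the reaction energy is -3.2 kcal/mol in the ethyl member's case and -4.3 kcal/mol in the 2-furyl member's: the 2-furyl member is lower in reaction energy by 1.1 kcal/mol.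

The 2-furyl member's reaction energy less the ethyl member's equals the energy of an exchange on paper, in which the 2-furyl member's reaction runs forwards and the ethyl member's backwards.

On going from the gas phase to the conductor-like model of toluene the reaction energy of the ethyl member shifts by -2.9 kcal/mol, the one of the 2-furyl member by -2.6 kcal/mol; that takes the difference from -1.4 kcal/mol to -1.1 kcal/mol: a change of 0.3 kcal/mol.

The count for this class covers 217 pairs built from 176 reactions: a pair's difference changes by a median of 0.2 kcal/mol, against 3.1 kcal/mol for a reaction energy alone, both as sizes; in eight pairs out of ten the change is 0.4 kcal/mol or less; ranking is possible in the gas phase for 57 pairs: in the conductor-like model of toluene the ranking comes out the same in 47, opposite in none, too close to call in 10; that count includes this pair.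

Given a further pair from this class, carry the difference in the gas phase over unchanged; eight times out of ten the difference in the conductor-like model of toluene lies within 0.4 kcal/mol of that; of the 57 ranked pairs the ranking survives in 47; for a single reaction energy the median shift is 3.1 kcal/mol, two times the difference's 0.2 kcal/mol or more; the counts compare one setting with the other and give no verdict on the continuum model.

Held against that rule, this pair's difference changes by 0.3 kcal/mol, within the rule's 0.4 kcal/mol; the ranking is the same both times: the 2-furyl member lies lower in the gas phase and in the conductor-like model of toluene.

How often such an estimate holds was counted on some computed cases of the class; for further cases it may hold less often.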